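The forecaster saw only the structures, the bonds that change, the level and the medium, and it saw no number of the calculation. On the page in front of it stood this reaction: `CN(C)C(=O)[C:8]1=[CH:6][C@@H:2](C)[S:4](=O)(=O)[CH2:7]1>>CN(C)C(=O)[C:8](/[CH:6]=[CH:2]/C)=[CH2:7].O=[S:4]=O`. As drawn, from left to right, this step is a cheletropic loss of sulfur dioxide from a 3-sulfolene to a diene.

The reactant is a five-membered ring that holds sulfur with its two oxygens. C2 carries a methyl group, C7 is a plain methylene and C8 carries the dimethylamide group. C2-S4 and C7-S4 break, so sulfur leaves the ring as sulfur dioxide. C2-C6 rises to a double bond, C8-C7 rises to a double bond and C6-C8 drops to a single bond.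

The forecaster reasoned that the methyl group should help C2 carry radical character and should weaken C2-S4. The forecaster thought that the amide on C8 would give C7 no such help, so C7-S4 should stretch less. It pictured both bonds as clearly stretched and still in touch with sulfur, and it guessed a length for each. For the height of the climb, the forecaster reasoned from the barriers of simple sulfolenes. It expected the methyl group and the conjugating amide each to shave a little off that height. The forecaster thought that the stable sulfur dioxide and the new conjugation would keep the cost of the whole step in check, and it concluded that the transition state should be central.

Now to the calculation, and to the saddle point, which has a single imaginary frequency of 274i cm-1. The path runs in one stage.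

At the methyl-bearing end, the optimised structures have a C2-S4 distance of 1.86 Å at the reactant end of the path, and then a C2-S4 distance of 2.44 Å at the transition state. The forecast of 2.55 Å for C2-S4 was 0.11 Å too long, which counts as a hit.

The methylene end starts from a C7-S4 distance of 1.84 Å at the reactant end of the path and comes to a C7-S4 distance of 2.20 Å at the transition state. The forecast of 2.30 Å for C7-S4 was 0.10 Å too long, which counts as a hit.

A word on terms for the next part: by bond order is meant the Wiberg bond order in the IAO basis, by charge the IAO charge, at B3LYP-D3(BJ)/def2-SVP. The saddle point carries a C2-S4 bond order of 0.28 at the transition state and a C7-S4 bond order of 0.41. Along the carbon chain the same structure shows a C2-C6 bond order of 1.40, a C8-C7 bond order of 1.30 and a C6-C8 bond order of 1.45. For the sulfur that leaves, the computed charges give S4 with a charge of 1.90 e at the reactant end of the path and S4 with a charge of 1.50 e at the transition state. Bond by bond, C2-S4 stands at 62% of its change in bond order, and C7-S4 stands at 47% of its change in bond order. The two breaking bonds have made 55% of their change in bond order on average. The blind forecast that the transition state would be central holds: the transition state is central.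

That leaves the energy. The level is PBE0-D3(BJ)/def2-TZVP//B3LYP-D3(BJ)/def2-SVP in the gas phase and the energies are given in enthalpy, unless something else is named; a barrier is counted from the reactant at its lowest located minimum. Between the two sides of the step the calculation has a 22.1 kcal/mol reaction energy in enthalpy between the separate, relaxed molecules of the two sides at PBE0-D3(BJ)/def2-TZVP//B3LYP-D3(BJ)/def2-SVP in the gas phase. For the climb itself, keeping the structures of the saddle point and of the minima on both sides as B3LYP-D3(BJ)/def2-SVP gave them, the barrier in enthalpy above the reactant at its lowest located minimum in the gas phase is 16.4 kcal/mol at B3LYP-D3(BJ)/def2-SVP, 17.9 kcal/mol at B3LYP/6-31G(d), 26.1 kcal/mol at ωB97X-D/6-311+G(d,p), 30.2 kcal/mol at ωB97X-D/def2-TZVP and 28.5 kcal/mol at PBE0-D3(BJ)/def2-TZVP. The blind forecast of 31.0 kcal/mol for the barrier in enthalpy above the reactant at its lowest located minimum at PBE0-D3(BJ)/def2-TZVP//B3LYP-D3(BJ)/def2-SVP in the gas phase was 2.5 kcal/mol too high. For steps of this kind the more reliable ωB97M-V/def2-TZVP puts the reaction energy about 7 kcal/mol lower than PBE0-D3(BJ)/def2-TZVP does, which would make it about +15 kcal/mol in enthalpy for this step.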